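A forecaster working blind saw the drawn step `C[C@H:6]([CH:9]=[CH2:8])[CH2:2][C:3](c1ccccc1)=[CH2:7]>>C/[CH:6]=[CH:9]\[CH2:8][CH2:7][C:3](c1ccccc1)=[CH2:2]`, the bonds that change, the level and the medium, and saw no number of the calculation. The step drawn here, read from left to right, is a Cope rearrangement. C6 carries the methyl group and is bonded to C2 and to C9, and C9 is double-bonded to the methylene end C8. C2 is bonded to C3, which bears the phenyl group and is double-bonded to the methylene end C7. C6-C2 breaks and C8-C7 forms. C9-C6 and C2-C3 rise to double bonds, while C8-C9 and C3-C7 drop to single bonds. The six reacting atoms C6, C2, C3, C7, C8 and C9 form a ring at the transition state, and the shape in question is a boat.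

The forecaster reasoned that the six carbons would move together through one cyclic transition state, with no ions or radicals set free. The barrier should depend mainly on how well the ring could hold partial bonding and on the shape of that ring. The forecaster expected a boat to cost more than a chair, because the central carbons of the two halves would come close and repel. It reasoned that the phenyl group on C3 would delocalize odd-electron character at that central carbon and would lower the barrier. It argued that the same group would pull the ring toward a tighter geometry with shorter partial bonds. The forecaster reasoned that the methyl group on C6 would slightly weaken C6-C2, and that this bond should be somewhat shorter at the transition state than the unsubstituted C8-C7. It concluded that the shift would stay synchronous enough for a central transition state.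

The path runs in one stage. The breaking bond comes first, and the optimised structures have C6-C2 at 1.55 Å at the reactant end of the path and C6-C2 at 2.20 Å at the transition state. The forecast of 2.05 Å for C6-C2 came out 0.15 Å too short, which counts as a hit. For the new bond the calculation has C8-C7 at 1.55 Å at the product end of the path and C8-C7 at 2.21 Å at the transition state. The forecast of 2.18 Å for C8-C7 came out 0.03 Å too short, which counts as a hit. Side by side, C8-C7 at the transition state, 2.21 Å, and C6-C2, 2.20 Å, are about the same.

The bonding around the ring is the next matter, and by bond order is meant the Wiberg bond order in the IAO basis, by charge the IAO charge, at B3LYP-D3(BJ)/def2-SVP. The two bonds that are made and broken show a bond order of 0.40 for C8-C7 at the transition state and a bond order of 0.41 for C6-C2. Along the bonds that end double, the ring has a bond order of 1.43 for C9-C6 and a bond order of 1.41 for C2-C3. Along the bonds that end single, it has a bond order of 1.48 for C8-C9 and a bond order of 1.42 for C3-C7. C8-C7 has made 41% of its change in bond order, and C6-C2 has made 58% of its change in bond order. On average the two forming and breaking bonds stand at 49% of their change in bond order. The blind forecast that the transition state would be central holds: this is a central transition state.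

The height of the path is the remaining question, and the level is ωB97M-V/def2-TZVP//B3LYP-D3(BJ)/def2-SVP in the gas phase and the energies are given in free energy (low modes after Grimme, 1 M), unless something else is named; a barrier is counted from the minimum at the reactant end of the path. The step as a whole comes with a -0.8 kcal/mol reaction energy in free energy (low modes after Grimme, 1 M) between the minima at the two ends of the path at ωB97M-V/def2-TZVP//B3LYP-D3(BJ)/def2-SVP in the gas phase. As for the medium, going from the gas phase to the SMD (solvation model based on density) continuum model of toluene at B3LYP-D3(BJ)/def2-SVP, in electronic energy, moves the barrier, counted from the reactant at its lowest located minimum, by 0.5 kcal/mol, which counts as about the same. In the polar medium, going from the gas phase to the SMD (solvation model based on density) continuum model of acetonitrile at B3LYP-D3(BJ)/def2-SVP, in electronic energy, moves the barrier, counted from the reactant at its lowest located minimum, by 0.7 kcal/mol, which counts as about the same. For the climb itself, with the saddle point and the minima on both sides kept as optimised at B3LYP-D3(BJ)/def2-SVP, the barrier in free energy (low modes after Grimme, 1 M) above the minimum at the reactant end of the path in the gas phase comes to 37.4 kcal/mol at B3LYP-D3(BJ)/def2-SVP, 40.5 kcal/mol at B3LYP/6-31G(d), 42.6 kcal/mol at M06-2X/6-31G(d), 44.8 kcal/mol at ωB97X-D/6-311+G(d,p) and 44.7 kcal/mol at ωB97M-V/def2-TZVP. The blind forecast of 39.0 kcal/mol for the barrier in free energy (low modes after Grimme, 1 M) above the minimum at the reactant end of the path at ωB97M-V/def2-TZVP//B3LYP-D3(BJ)/def2-SVP in the gas phase came out 5.7 kcal/mol too low.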